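Look at the ring of six reacting atoms at the saddle point of this step, `CS(=O)(=O)[C:6]([CH:4]=[CH2:9])=[CH2:7].FC(F)[CH:1]=[O:2]>>CS(=O)(=O)[C:6]1=[CH:4][CH2:9][O:2][C@H:1](C(F)F)[CH2:7]1`: C1, O2, C9, C4, C6 and C7. As drawn, from left to right, this step is a hetero-Diels-Alder reaction of a diene with a heterodienophile.

What can you read off the drawing alone? On the left, C6 carries the methylsulfonyl group and is bonded to C4 and C7. C6 and C7 share a double bond, and so do C4 and C9. The second molecule is an aldehyde, with a double bond between C1 and O2 and a difluoromethyl group on C1.

Which bonds must change to reach the right side? Two new bonds appear: C7-C1 forms and C9-O2 forms. C7-C6 drops to a single bond. C4-C9 drops to a single bond as well, and so does C1-O2. C6-C4 rises to a double bond. The product is a six-membered ring containing one oxygen, O2. The methylsulfonyl group stays on C6, and C1 is now a stereocentre. The saddle point is the exo one, with the difluoromethyl group as the reference group.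

The saddle point and the minima on both sides were optimised at B3LYP-D3(BJ)/def2-SVP. Every other level in this case is a single point on those structures. That leaves you with some open questions. How high is the barrier at the level of the optimisation? What happens to that number at each other level? And what becomes of the reaction energy?

Let me fix the convention: what follows is electronic energy at B3LYP-D3(BJ)/def2-SVP in the gas phase, with each barrier counted from the separated molecules, wherever nothing else is named.

Take the shifts now, level by level. If you keep the same functional name and change the basis set, from B3LYP-D3(BJ)/def2-SVP to B3LYP/6-31G(d)//B3LYP-D3(BJ)/def2-SVP the barrier, counted from the separated molecules, rises by 5.9 kcal/mol (this shift includes the effect of dropping the dispersion correction); both barriers are in electronic energy in the gas phase. Change to a different functional and basis set, and from B3LYP-D3(BJ)/def2-SVP to M06-2X/def2-TZVP//B3LYP-D3(BJ)/def2-SVP the barrier, counted from the separated molecules, rises by 6.5 kcal/mol; both barriers are in electronic energy in the gas phase. Change again, to a third functional and basis set, and from B3LYP-D3(BJ)/def2-SVP to ωB97X-D/6-311+G(d,p)//B3LYP-D3(BJ)/def2-SVP the barrier, counted from the separated molecules, rises by 7.0 kcal/mol; both barriers are in electronic energy in the gas phase.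

So how high is the barrier itself? Starting from the level of the optimisation and keeping the same order, the barrier in electronic energy above the separated molecules in the gas phase, always with the saddle point and the minima on both sides as optimised at B3LYP-D3(BJ)/def2-SVP, comes to 12.3 kcal/mol at B3LYP-D3(BJ)/def2-SVP, 18.2 kcal/mol at B3LYP/6-31G(d), 18.8 kcal/mol at M06-2X/def2-TZVP and 19.3 kcal/mol at ωB97X-D/6-311+G(d,p).

Now turn to the two ends of the path, in that same order of levels. For the level of the optimisation, write down a -37.1 kcal/mol reaction energy at B3LYP-D3(BJ)/def2-SVP in the gas phase, in electronic energy, between the separate, relaxed molecules of the two sides. Beside it, put a -32.1 kcal/mol reaction energy at B3LYP/6-31G(d)//B3LYP-D3(BJ)/def2-SVP in the gas phase, in electronic energy, between the separate, relaxed molecules of the two sides. Next comes a -38.0 kcal/mol reaction energy at M06-2X/def2-TZVP//B3LYP-D3(BJ)/def2-SVP in the gas phase, in electronic energy, between the separate, relaxed molecules of the two sides. Your row closes with a -36.9 kcal/mol reaction energy at ωB97X-D/6-311+G(d,p)//B3LYP-D3(BJ)/def2-SVP in the gas phase, in electronic energy, between the separate, relaxed molecules of the two sides.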